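`CN(C)C(=O)c1ccc(-[n:3]2[n:1][n:4][c:9](C)[n:6]2)cc1`

A phenyl group sits on N3 and a methyl group on C9 in the step `CN(C)C(=O)c1ccc(-[n:3]2[n:1][n:4][c:9](C)[n:6]2)cc1>>CN(C)C(=O)c1ccc([N-:3][N+:6]#[C:9]C)cc1.[N:4]#[N:1]`. As drawn, from left to right, this step is a loss of dinitrogen from a 2-substituted tetrazole to a nitrile imine. The reactant `C[c:9]1[n:4][n:1][n:3](-c2ccc(C(=O)N(C)C)cc2)[n:6]1` is one neutral molecule built on a five-membered ring of four nitrogen atoms and one carbon atom, C9. Within that ring, N1 and N4 stand side by side between N3 and C9, and N6 links N3 and C9 on the other side. The phenyl group on N3 carries a dimethylamide group in the position para to N3. The product side holds two molecules. One is `C[C:9]#[N+:6][N-:3]c1ccc(C(=O)N(C)C)cc1`, the nitrile imine, in which the five-membered ring is gone and N3, N6 and C9 make up an open chain, with the phenyl group at one end of it and the methyl group at the other. The second is `[N:4]#[N:1]`, dinitrogen, made up of N1 and N4. Two bonds break, C9-N4 and N3-N1, and each of them ties one atom of the dinitrogen to an atom of the nitrile imine. The product side has no bond between two atoms that were unbonded in the reactant. N1-N4 is drawn there as a triple bond, and C9-N6 is drawn as a triple bond as well. The nitrile imine carries a formal negative charge on N3 and a formal positive charge on N6, while the reactant is drawn with no formal charges. The two reaction energies told here are taken between the separate, relaxed molecules of the two sides, as the product side's energy less the reactant side's; geometries, harmonic frequencies and energies are all computed at B3LYP-D3(BJ)/def2-SVP in the gas phase; throughout this class one molecule becomes two. For this step the calculation gives a reaction energy of 20.7 kcal/mol in electronic energy and of 15.7 kcal/mol with zero-point energy: its correction is -5.0 kcal/mol. Every vibration keeps some energy even at absolute zero, its zero-point energy; two molecules made from one have fewer vibrations together than the one had. Leaving the class aside and counting all 8,144 computed steps in which one molecule becomes two, none larger than 24 non-hydrogen atoms, the middle one of the corrections is -3.8 kcal/mol; four in five stay between -5.0 kcal/mol and -2.4 kcal/mol; without a class to go by, the estimate is the electronic reaction energy less 3.8 kcal/mol, give or take 1.4 kcal/mol. Within the class, over 274 counted steps, the correction has its median at -5.2 kcal/mol; -5.4 kcal/mol to -4.8 kcal/mol holds four of five; the step told here stands inside that range. On a further step of the class the estimate of the reaction energy with zero-point energy is its electronic reaction energy less 5.2 kcal/mol, give or take 0.4 kcal/mol, as far as that range reaches from the median; what the margin covers is the correction's spread, not the error of a reaction energy. On this step the coarser rule gives 16.9 kcal/mol against 15.7 kcal/mol computed: 1.2 kcal/mol apart, inside the coarser rule's margin of 1.4 kcal/mol. By the class's median, 20.7 kcal/mol less 5.2 kcal/mol, the estimate for this step is 15.5 kcal/mol: a gap of 0.2 kcal/mol to the computed 15.7 kcal/mol, inside the class's margin of 0.4 kcal/mol; here the class's rule comes nearer.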